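Let us begin with the bonds that have to be made and broken, and put the step on the board: `CO[C:8](=[CH2:3])[CH-:6][N+:4]#[C:5]c1cccc(C(F)(F)F)c1>>CO[C:8]1=[CH:6][N:4]=[C:5](c2cccc(C(F)(F)F)c2)[CH2:3]1`. C5-C3 forms, and it is the one new bond in the drawing. Nothing is marked as breaking. The rest is a reshuffling of bond orders along the chain. C6-C8 rises to a double bond, and C8-C3 drops to a single bond. C5-N4 is drawn triple on the left and double on the right. The methoxy group stays on C8, and the aryl group with its trifluoromethyl substituent stays on C5, on both sides of the arrow. The open chain on the left carries a positive charge on N4 and a negative charge on C6; the drawing on the right has neither. The product is a ring of five atoms.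

The step drawn here, read from left to right, is a 1,5-electrocyclisation of a C-vinyl nitrile ylide.

Now to what we want to pin down: how high is the climb to the saddle point? One saddle point can carry several numbers, all correct, so we have to say what we mean. Which kind of energy do we take, from which zero do we count, and at which level? And if we leave the geometries alone and change the level, how far does the number move?

We fix our terms now: energies are given in electronic energy at ωB97M-V/def2-TZVP//B3LYP-D3(BJ)/def2-SVP in the gas phase and a barrier is counted from the minimum at the reactant end of the path, unless something else is named. Our reference number is then a 10.9 kcal/mol barrier above the minimum at the reactant end of the path, in electronic energy at ωB97M-V/def2-TZVP//B3LYP-D3(BJ)/def2-SVP in the gas phase.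

Now we hold every structure still and change the level alone. Keeping the structures of the saddle point and of the minima on both sides as B3LYP-D3(BJ)/def2-SVP gave them, the barrier in electronic energy above the minimum at the reactant end of the path in the gas phase is 12.1 kcal/mol at B3LYP-D3(BJ)/def2-SVP, 11.8 kcal/mol at B3LYP-D3(BJ)/def2-TZVP, 13.6 kcal/mol at M06-2X/def2-TZVP, 12.0 kcal/mol at ωB97X-D/6-311+G(d,p) and 10.9 kcal/mol at ωB97M-V/def2-TZVP.

Each of these can be set beside the level that produced the geometries, and we take them one at a time. Set against B3LYP-D3(BJ)/def2-SVP, B3LYP-D3(BJ)/def2-TZVP//B3LYP-D3(BJ)/def2-SVP moves the barrier, counted from the minimum at the reactant end of the path, by 0.3 kcal/mol: the two values count as about the same; both barriers are in electronic energy in the gas phase. Next on the board, set against B3LYP-D3(BJ)/def2-SVP, M06-2X/def2-TZVP//B3LYP-D3(BJ)/def2-SVP raises the barrier, counted from the minimum at the reactant end of the path, by 1.5 kcal/mol; both barriers are in electronic energy in the gas phase. One comparison remains: set against B3LYP-D3(BJ)/def2-SVP, ωB97X-D/6-311+G(d,p)//B3LYP-D3(BJ)/def2-SVP moves the barrier, counted from the minimum at the reactant end of the path, by 0.1 kcal/mol: the two values count as about the same; both barriers are in electronic energy in the gas phase.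

That leaves the other end of the path, and the question of where the step leads. The step has a -40.5 kcal/mol reaction energy between the minima at the two ends of the path, in electronic energy at B3LYP-D3(BJ)/def2-SVP in the gas phase. The step has a -46.4 kcal/mol reaction energy between the minima at the two ends of the path, in electronic energy at ωB97M-V/def2-TZVP//B3LYP-D3(BJ)/def2-SVP in the gas phase.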